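The structures as drawn, `c12c(cccc2)NC(=O)[C@]1(c1ccccc1)c1cccc[c:4]1[O-:9].[CH3:2][Br:3]>>c1([C@@]2(C(=O)Nc3c2cccc3)c2[c:4]([O:9][CH3:2])cccc2)ccccc1.[Br-:3]`, put a formally negative oxygen, O9, on the ring carbon C4 of the substrate, and a bromine, Br3, on the methyl carbon C2 of the bromomethane. The ring carbon next to C4 bears a quaternary carbon, which also carries a phenyl group and belongs to a five-membered lactam ring. Besides Br3, C2 carries only three hydrogens. Between the two sides, O9-C2 forms and C2-Br3 breaks.

What happens here is a substitution of halide by an aryloxide.

The forecaster reasoned that the charge on O9 would be spread into the ring. That should make this anion a considerably weaker nucleophile than a simple alkoxide. The nearby lactam could also stabilise the anion through its polar groups, and that stabilisation should be partly lost as charge moves toward bromide. The quaternary carbon near O9 should hinder approach only modestly because methyl is so small. A barrier higher than for an alkoxide would follow from these points. The forecaster expected a clearly exothermic step because bromide would be a stable leaving ion and a strong carbon-oxygen bond would form. That should give a somewhat early transition state, though a delocalised oxygen nucleophile should make it less early than for a hard alkoxide. C2-Br3 should be stretched there, and O9-C2 should remain long compared with the product.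

The optimised saddle point has O9-C2 of length 2.02 Å and C2-Br3 at 2.38 Å in the transition structure. For comparison, the calculation finds C2-Br3 of length 1.97 Å at the path's reactant end and O9-C2 at 1.43 Å at the path's product end. Turning to the forming bond, the blind guess of 2.03 Å for O9-C2 at the saddle came out 0.01 Å too long. The forecast of 2.27 Å for C2-Br3 turned out 0.11 Å too short.

GFN2-xTB supplied the Wiberg bond orders and the charges. In these terms the saddle point has an O9-C2 bond order of 0.34 in the transition structure and a C2-Br3 bond order of 0.55. The exocyclic bond C4-O9 shows a C4-O9 bond order of 1.28. Which partner gives up charge? The substrate has given up charge at the transition state, and the bromomethane has taken up charge at the saddle point.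

How high is the step? Both energies and geometries were taken from OrbMol v2, which is a neural network potential. The scale is gas-phase electronic energy, from the partners' complex, unless noted. The computation returns a 12.7 kcal/mol barrier. The blind guess of 12.0 kcal/mol for the barrier came out 0.7 kcal/mol too low. The path was traced from one initial conformer. The potential imitates ωB97M-V in def2-TZVPD.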